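`CS[c:7]1o[cH:5][cH:4][cH:9]1.Fc1cccc([CH:2]=[O:8])c1`

Exam question: when five furans that differ only in the group on C7 add to one aldehyde, how high is each barrier, and which other computed quantity goes along with it?

The methylthio member, as drawn, is `CS[c:7]1o[cH:5][cH:4][cH:9]1.Fc1cccc([CH:2]=[O:8])c1>>CS[C@@:7]12O[C@@H:5]([CH:4]=[CH:9]1)[C@H:2](c1cccc(F)c1)[O:8]2`. In `CS[c:7]1[cH:9][cH:4][cH:5]o1` the methylthio group sits on C7, a ring carbon bonded to the ring oxygen and to C9. The other carbon on that ring oxygen is C5, which bears a hydrogen and is bonded to C4. C4 and C9 complete the five-membered ring, and each of them bears a hydrogen. In the partner `[O:8]=[CH:2]c1cccc(F)c1`, C2 bears a hydrogen and the fluorinated aryl ring, and it is doubly bonded to O8. The fluorine stands on that aryl ring, meta to C2. This partner is the same in all five members.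

Two bonds form in every member, C5-C2 and C7-O8. Read across the drawn structures, C4-C9 rises to a double bond, C5-C4 drops to a single bond, C9-C7 drops to a single bond, and C2-O8 drops to a single bond. The reacting atoms form a ring of six atoms in all five members: C5, C4, C9, C7, O8 and C2. In the drawn product `CS[C@:7]12[CH:9]=[CH:4][C@H:5](O1)[C@H:2](c1cccc(F)c1)[O:8]2` the ring oxygen bridges C5 and C7, and C7 then bears the ring oxygen, O8, C9 and the methylthio group.

Only the group on C7 changes from member to member. The other four reactants are `Br[c:7]1[cH:9][cH:4][cH:5]o1` with bromo, `CO[c:7]1[cH:9][cH:4][cH:5]o1` with methoxy, `CC[c:7]1[cH:9][cH:4][cH:5]o1` with ethyl and `Cl[c:7]1[cH:9][cH:4][cH:5]o1` with chloro. The varied group therefore stands directly on a reacting atom, the carbon that takes up O8, and not on C5, the carbon that takes up C2. The members fall into three sets by the atom bonded to C7. In the methoxy and methylthio members it is oxygen or sulfur, with a methyl group behind it. In the bromo and chloro members it is a halogen atom. In the ethyl member it is carbon.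

From these structures one would expect the aldehyde to act as the electron-poor partner. The forecaster reasoned that the ring would supply the electrons and that the barrier would fall as the ring grew richer. It expected the strongest effect from a group on C7 able to feed lone-pair density toward that carbon. The methoxy group should then give the lowest barrier as the strongest such donor and the smallest group. The methylthio group was thought to come second through donation from polarizable sulfur. The ethyl group would help only through weak inductive release and should sit in the middle. The forecaster thought that the halogens would pull electron density out of the ring and make it a poorer partner. It reasoned that bromine would drain the ring less than chlorine and that the chloro member would bear the highest barrier of the five.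

For what the calculation gives, unless the sentence names something else, read every energy as electronic energy at ωB97M-V/def2-TZVP on geometries from B3LYP-D3(BJ)/def2-SVP in the gas phase and every barrier as measured from the separated molecules. The members are compared by their exo transition states, and the endo ones are left out.

Next, the height of each barrier. The blind forecast that the barriers would rise in the order the methoxy member, the methylthio member, the ethyl member, the bromo member and the chloro member holds as far as the calculation tells them apart: in rising order of the barrier in electronic energy above the separated molecules at ωB97M-V/def2-TZVP//B3LYP-D3(BJ)/def2-SVP in the gas phase: the methoxy member, 16.0 kcal/mol; the ethyl member, 22.0 kcal/mol, and the methylthio member, 22.6 kcal/mol, about the same; the chloro member, 24.1 kcal/mol, and the bromo member, 24.7 kcal/mol, about the same. The span across the members comes to a range of 8.7 kcal/mol between the lowest and the highest value of the barrier in electronic energy above the separated molecules at ωB97M-V/def2-TZVP//B3LYP-D3(BJ)/def2-SVP in the gas phase in the series.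

Does the reaction energy go along with the barrier? In rising order of the reaction energy in electronic energy between the separate, relaxed molecules of the two sides at ωB97M-V/def2-TZVP//B3LYP-D3(BJ)/def2-SVP in the gas phase: the methoxy member, -3.9 kcal/mol; the ethyl member, 1.1 kcal/mol, and the chloro member, 1.2 kcal/mol, and the bromo member, 1.8 kcal/mol, and the methylthio member, 2.1 kcal/mol, about the same.

For the transition states themselves, by bond order is meant the Wiberg bond order in the IAO basis, by charge the IAO charge, at B3LYP-D3(BJ)/def2-SVP. The transition state is central in all five members. How far have the two new bonds come there? On average the two forming bonds stand at 55% of their change in bond order at the transition state of the methylthio member, and at the transition state of the methylthio member, C5-C2 is further along than C7-O8. C5-C2 is further along than C7-O8 at the transition state of the methoxy member, and on average the two forming bonds stand at 50% of their change in bond order at the transition state of the methoxy member. The remaining members complete the set: on average the two forming bonds stand at 53% of their change in bond order at the transition state of the ethyl member, on average the two forming bonds stand at 53% of their change in bond order at the transition state of the bromo member, and on average the two forming bonds stand at 52% of their change in bond order at the transition state of the chloro member.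

How evenly do the bonds change from member to member? In rising order of the synchronicity at the transition state: the methoxy member, 0.68, and the methylthio member, 0.73, about the same; the bromo member, 0.80, and the chloro member, 0.80, and the ethyl member, 0.81, about the same.

Charge comes next, beginning with C7, the carbon that bears the varied group. In rising order of the charge on C7 at the transition state: the methylthio member, 0.19 e; the bromo member, 0.22 e; the chloro member, 0.28 e; the ethyl member, 0.33 e; the methoxy member, 0.49 e. Does the charge on C7 at the transition state go along with the barrier?

Among the five members, in six of the eight pairs that differ in both, the lower barrier in electronic energy above the separated molecules at ωB97M-V/def2-TZVP//B3LYP-D3(BJ)/def2-SVP in the gas phase goes with the more positive charge on C7 at the transition state, in the other two with the less positive.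

Next comes O8, the oxygen of the aldehyde. At the transition states the calculation places a charge of -0.54 e on O8 at the transition state of the methoxy member, a charge of -0.52 e on O8 at the transition state of the methylthio member and a charge of -0.49 e on O8 at the transition state of the ethyl member. Beside these stand a charge of -0.48 e on O8 at the transition state of the bromo member and a charge of -0.48 e on O8 at the transition state of the chloro member. Does the charge on O8 go along with the barrier?

Among the five members, in every pair that differs in both, the lower barrier in electronic energy above the separated molecules at ωB97M-V/def2-TZVP//B3LYP-D3(BJ)/def2-SVP in the gas phase goes with the more negative charge on O8 at the transition state; in three further pairs the barrier differs though that charge does not.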